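Which bonds have to be made and broken in the step `C[Si](C)(C)[C:12]1=[CH:4][CH2:6][CH2:10][CH:13]=[CH:11]1.[CH:5]#[CH:7]>>C[Si](C)(C)[c:12]1[cH:4][cH:6][cH:10][cH:13][cH:11]1.[CH2:5]=[CH2:7]`, and what stands on each side of it?

As drawn, from left to right, this step is a transfer of two hydrogens from a cyclohexadiene to an alkyne, drawn as one step.

Two bonds have to be made, H6-C5 and H10-C7, and two have to be broken, H6-C6 and C10-H10. H6 passes from C6 to C5, and H10 passes from C10 to C7. On the left stand `C[Si](C)(C)[C:12]1=[CH:4][CH2:6][CH2:10][CH:13]=[CH:11]1`, a six-membered carbon ring with two ring double bonds and a trimethylsilyl group, and acetylene, `[CH:5]#[CH:7]`. C6 and C10 are neighbouring methylene carbons of that ring; C6 is also bonded to C4, and C10 to C13. The silicon sits on C12, which carries the double bond to C4 and is joined to C11 by a single bond. C5 and C7 are joined by a triple bond and carry one hydrogen each. On the right stand trimethylsilylbenzene, `C[Si](C)(C)[c:12]1[cH:4][cH:6][cH:10][cH:13][cH:11]1`, and ethene, `[CH2:5]=[CH2:7]`. In ethene, C5-C7 is a double bond, with the former H6 on C5 and the former H10 on C7. In the benzene ring, C6 and C10 bear one hydrogen each, and C6-C10, C6-C4, C10-C13 and C11-C12 gain double-bond character. C12-C4 and C13-C11, drawn double on the left, are bonds of that benzene ring.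

Electronic energies in the gas phase are used throughout; one set of geometries, optimised at B3LYP-D3(BJ)/def2-SVP, serves both levels; a reaction energy is the difference between the separate, relaxed molecules of the two sides.

This step's reaction energy reads -55.3 kcal/mol at B3LYP-D3(BJ)/def2-SVP and -50.0 kcal/mol at ωB97M-V/def2-TZVP: the reaction energy shifts by +5.3 kcal/mol.

In this class, with 46 steps counted, the same change of level shifts the reaction energy by +4.2 kcal/mol in the median, by +3.3 kcal/mol to +5.3 kcal/mol in eight of ten; this step, not one of those counted, lies at the upper end of that span.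

On a further step of the class, the reaction energy at ωB97M-V/def2-TZVP is estimated as the one at B3LYP-D3(BJ)/def2-SVP plus 4.2 kcal/mol, with a margin of 1.1 kcal/mol, as far as that span reaches from the median; it is the shift's spread that the margin measures: how near either level comes to the true value is another matter.

On this step: -55.3 kcal/mol plus 4.2 kcal/mol gives -51.1 kcal/mol, against -50.0 kcal/mol at ωB97M-V/def2-TZVP; the two values lie 1.1 kcal/mol apart, inside the margin; taken over unchanged, the value at B3LYP-D3(BJ)/def2-SVP would lie 5.3 kcal/mol from the one at ωB97M-V/def2-TZVP.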